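`CC(C)(C)[C@@H:7](C)[C:2](=O)[N:9]=[N+:6]=[N-:3]>>CC(C)(C)[C@@H:7](C)[N:9]=[C:2]=O.[N:6]#[N:3]`

`COC(=O)C[C@H:7](C)[C:2](=O)[N:9]=[N+:6]=[N-:3]>>COC(=O)C[C@H:7](C)[N:9]=[C:2]=O.[N:6]#[N:3]`

The two reactions drawn here belong to one class: read from left to right, each is a Curtius rearrangement.

One group on C7 is all that separates the two starting materials: the tert-butyl member has a tert-butyl group there, a carbon carrying three methyl groups, and the (methoxycarbonyl)methyl member has a methylene carbon carrying a methyl ester. The ester group is attached through that methylene and stands one carbon away from C7. Each molecule is an acyl azide. C7 also bears a hydrogen and a methyl group and is bonded to the carbonyl carbon C2, and C2 holds the azide chain through N9, with N6 in the middle and N3 at the end. In both reactions C7-C2 breaks, N9-N6 breaks and C7-N9 forms, and C2-N9 rises to a double bond and N6-N3 to a triple bond. The changed group therefore sits directly on a reacting atom: C7 loses one bond and gains another, while its bond to that group stays in place. Each reaction gives two products: an isocyanate, in which C7 is bonded to N9 and C2 keeps its oxygen, and molecular nitrogen, made of N6 and N3.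

The numbers compared are barriers at B3LYP-D3(BJ)/def2-SVP in the gas phase; gaps of 1.0 kcal/mol or less are left uncalled; a barrier means, for both members, the height above the reactant at its lowest located minimum; both kinds of energy rest on the geometries computed at B3LYP-D3(BJ)/def2-SVP, and the harmonic frequencies are computed there too; 298.15 K and 1 atm, ideal gas, are the conditions of the free energies.

The tert-butyl member's barrier stands at 33.9 kcal/mol and the (methoxycarbonyl)methyl member's at 36.1 kcal/mol in electronic energy; the tert-butyl member's is the lower by 2.2 kcal/mol.

The tert-butyl member comes to a barrier of 30.5 kcal/mol in free energy, the (methoxycarbonyl)methyl member to one of 32.5 kcal/mol: the tert-butyl member has the lower one, by 2.0 kcal/mol.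

The tert-butyl member's barrier moves by -3.4 kcal/mol from electronic energy to free energy, the (methoxycarbonyl)methyl member's by -3.6 kcal/mol; the (methoxycarbonyl)methyl member's barrier less the tert-butyl member's makes a gap of +2.2 kcal/mol before the change and of +2.0 kcal/mol after, a move of 0.2 kcal/mol.

Over 297 counted pairs, made of 203 reactions of this class, a barrier's move has a median size of 3.7 kcal/mol, a gap's move one of 0.4 kcal/mol, and eight of ten gaps move by no more than 0.6 kcal/mol; 146 of the pairs have a gap that is called in electronic energy: in free energy the order is kept in 126 of these, turned round in none and too close to call in 20; this pair is among those counted.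

For a further pair of this class, carry the gap over from electronic energy to free energy unchanged and allow 0.6 kcal/mol, which covers eight cases of ten; a single barrier is another matter: its median move, 3.7 kcal/mol, is at least twice the gap's, 0.4 kcal/mol; these numbers are on the change of the kind of energy alone, not on how true the harmonic treatment is.

Worked on this pair: a move of 0.2 kcal/mol, within the 0.6 kcal/mol that eight of ten keep; the order of the two holds, with the tert-butyl member the lower in electronic energy as in free energy.

How often such an estimate holds was counted on some computed cases of the class; for further cases it may hold less often.

With the geometries unchanged, a better level, ωB97M-V/def2-TZVP, gives electronic barriers of 26.0 kcal/mol for the tert-butyl member and 27.8 kcal/mol for the (methoxycarbonyl)methyl member.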